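Question: for the step `[H]/N=[C:9](/C)[C:7](=C)/[C:4](O)=[N:2]/N>>[H]/N=[C:9](/C)[N:2](N)[C:4](O)=[C:7]=C`, describe the change from the structures and state how the barrier moves when the level of theory is changed on the same set of optimised structures.

Answer. In the reactant `[H]/N=[C:9](/C)[C:7](=C)/[C:4](O)=[N:2]/N`, C9 is an imine carbon that carries a methyl group and an imine nitrogen bearing hydrogen. C9 is bonded to C7, which holds a terminal methylene group and is joined to C4. C4 carries a hydroxyl group and is doubly bonded to N2, and N2 bears an amino group. In the product `[H]/N=[C:9](/C)[N:2](N)[C:4](O)=[C:7]=C`, the imine carbon sits on N2, and C7 stands in the middle of a cumulated pair of double bonds.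

The bond changes can be read off directly. C9-N2 forms. C7-C9 breaks. C4-C7 rises to a double bond, and C4-N2 drops to a single bond. The imine carbon thus migrates from C7 to N2 across C4. At the saddle point the reacting atoms C9, C7, C4 and N2 form a ring of four atoms.

How high is the barrier for this shift, what does the step cost between its end points, and how does the barrier respond to a change of level? A convention comes before the energies: unless something else is named, an energy here is an electronic energy at B3LYP-D3(BJ)/def2-SVP in the gas phase, and a barrier is counted from the minimum at the reactant end of the path. For the climb to the saddle point the calculation gives a barrier in electronic energy above the minimum at the reactant end of the path at B3LYP-D3(BJ)/def2-SVP in the gas phase that comes to 64.8 kcal/mol. The balance between the end points is a reaction energy of 27.8 kcal/mol in electronic energy between the minima at the two ends of the path at B3LYP-D3(BJ)/def2-SVP in the gas phase.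

Now the other levels, taken in turn. With the dispersion term left out, the step has a barrier in electronic energy above the minimum at the reactant end of the path at B3LYP/def2-SVP//B3LYP-D3(BJ)/def2-SVP in the gas phase that comes to 64.9 kcal/mol. Against the geometry's own level, going from B3LYP-D3(BJ)/def2-SVP to B3LYP/def2-SVP//B3LYP-D3(BJ)/def2-SVP, in electronic energy in the gas phase, moves the barrier, counted from the minimum at the reactant end of the path, by 0.0 kcal/mol, which counts as about the same. The next level yields a barrier in electronic energy above the minimum at the reactant end of the path at M06-2X/def2-TZVP//B3LYP-D3(BJ)/def2-SVP in the gas phase that comes to 67.1 kcal/mol, and going from B3LYP-D3(BJ)/def2-SVP to M06-2X/def2-TZVP//B3LYP-D3(BJ)/def2-SVP, in electronic energy in the gas phase, raises the barrier, counted from the minimum at the reactant end of the path, by 2.3 kcal/mol. Its value for the end points is a reaction energy of 27.8 kcal/mol in electronic energy between the minima at the two ends of the path at M06-2X/def2-TZVP//B3LYP-D3(BJ)/def2-SVP in the gas phase. The final level in the series assigns the step a barrier in electronic energy above the minimum at the reactant end of the path at ωB97M-V/def2-TZVP//B3LYP-D3(BJ)/def2-SVP in the gas phase that comes to 67.7 kcal/mol, along with a reaction energy of 30.2 kcal/mol in electronic energy between the minima at the two ends of the path at ωB97M-V/def2-TZVP//B3LYP-D3(BJ)/def2-SVP in the gas phase. As for the shift, going from B3LYP-D3(BJ)/def2-SVP to ωB97M-V/def2-TZVP//B3LYP-D3(BJ)/def2-SVP, in electronic energy in the gas phase, raises the barrier, counted from the minimum at the reactant end of the path, by 2.8 kcal/mol.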